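`CO[C:5]([CH:3]=[CH2:9])=[CH2:1].C/[CH:2]=[CH:7]/[N+](=O)[O-]>>CO[C:5]1=[CH:3][CH2:9][C@H:7]([N+](=O)[O-])[C@@H:2](C)[CH2:1]1`

`C[C:5]([CH:3]=[CH2:9])=[CH2:1].C/[CH:2]=[CH:7]/[N+](=O)[O-]>>C[C:5]1=[CH:3][CH2:9][C@H:7]([N+](=O)[O-])[C@@H:2](C)[CH2:1]1`

As drawn, from left to right, either reaction is a Diels-Alder reaction.

One change separates the two structures: the group on C5 is methoxy in the methoxy member and methyl in the methyl member. Everything else in the two drawings is identical. Each diene is a four-carbon chain running C1, C5, C3, C9, with double bonds at C1-C5 and C3-C9; C1 and C9 are its two open ends, both methylene carbons. Both members share one partner, a three-carbon alkene with its double bond between C2 and C7, a nitro group on C7 and a methyl group on C2.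

Two bonds form in each reaction, C9-C7 and C1-C2, and no bond breaks. C1-C5, C3-C9 and C7-C2 each drop to a single bond, while C3-C5 rises to a double bond. Keep the position straight: C5 forms no new bond itself, but it is directly bonded to C1, which does. So the changed group sits next to a bond-forming atom. Each product is a six-membered carbon ring, C1, C2, C7, C9, C3, C5, with its one ring double bond at C3-C5. The group on C5 stays in place, C7 keeps its nitro group, and C2 keeps its methyl group.

For either member a barrier is the height above the separated molecules; the energies in both media rest on the geometries optimised in the gas phase; no lower barrier is named where the two lie within 1.0 kcal/mol; all barriers here are electronic energies from one level, B3LYP-D3(BJ)/def2-SVP. In the gas phase, the methoxy member has a barrier of 7.8 kcal/mol and the methyl member one of 10.1 kcal/mol; between the two lies a gap of 2.3 kcal/mol, the methoxy member being the lower. The barriers in a conductor-like polarizable continuum model of acetonitrile are 7.4 kcal/mol for the methoxy member and 10.1 kcal/mol for the methyl member; the methoxy member's is the lower by 2.7 kcal/mol. Going from the gas phase to the conductor-like model of acetonitrile, the barrier of the methoxy member moves by -0.4 kcal/mol, that of the methyl member by 0.0 kcal/mol; with its sign, as the methyl member's barrier less the methoxy member's, the gap reads +2.3 kcal/mol and then +2.7 kcal/mol: a move of 0.4 kcal/mol. Taking the counted pairs of the class together, 3,459 pairs of 3,704 reactions, a single barrier moves by a median of 0.8 kcal/mol, the gap of a pair by a median of 0.4 kcal/mol, signs left aside; eight of ten gaps keep within 1.0 kcal/mol; 2,014 of the pairs have a gap that is called in the gas phase: in the conductor-like model of acetonitrile the order is kept in 1,714 of these, turned round in 3 and too close to call in 297; this pair is one of those counted. Where a further pair of the class comes in, carry the gap over from the gas phase to the conductor-like model of acetonitrile unchanged and allow 1.0 kcal/mol, which covers eight cases of ten; a barrier by itself moves by 0.8 kcal/mol in the median, at least twice as far as a gap (0.4 kcal/mol); these numbers are on the change of medium alone, not on how true the continuum model is. This pair's gap moves by 0.4 kcal/mol, within the 1.0 kcal/mol that eight of ten keep; the pair's order holds: the methoxy member has the lower barrier in the gas phase and in the conductor-like model of acetonitrile.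

How often such an estimate holds was counted on some computed cases of the class; for further cases it may hold less often.

On the same geometries the more reliable ωB97M-V/def2-TZVP gives gas-phase barriers of 15.9 kcal/mol for the methoxy member and 17.2 kcal/mol for the methyl member.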